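As drawn for the methyl member, `C[N:1]=[N+:9]=[N-:8].Fc1cc(F)cc(C[C:4]#[CH:2])c1>>C[n:1]1[n:9][n:8][cH:2][c:4]1Cc1cc(F)cc(F)c1` puts a group on N1 of the azide and a methylene link on C4 of the alkyne, and that link leads to a difluorophenyl ring. N9 and N8 carry no group, and C2 bears a hydrogen. The alkyne `[CH:2]#[C:4]Cc1cc(F)cc(F)c1` is the same partner in all four members. Two bonds form, N1-C4 and N8-C2, and in every member the reacting atoms make a ring of five atoms at the transition state. In the product `C[n:1]1[n:9][n:8][cH:2][c:4]1Cc1cc(F)cc(F)c1`, the group on N1 and the methylene link stand on neighbouring ring atoms.

The series varies that group on N1 and nothing else. It is methyl in `C[N:1]=[N+:9]=[N-:8]`, isopropyl in `CC(C)[N:1]=[N+:9]=[N-:8]`, ethyl in `CC[N:1]=[N+:9]=[N-:8]` and methoxymethyl in `COC[N:1]=[N+:9]=[N-:8]`. The atom attached to N1 is a carbon in each case, and the members can be grouped by what that carbon bears. In the methyl member it bears three hydrogens, and in the isopropyl member one hydrogen and two carbons. In the ethyl and methoxymethyl members it bears two hydrogens and one further atom, a carbon in the ethyl member and an oxygen in the methoxymethyl member. Methyl, ethyl and isopropyl are plain alkyl groups, and methoxymethyl alone contains oxygen.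

From these structures, the forecaster reasoned that the group on N1 would come close to the benzyl arm on C4 in the forming ring. It expected that methyl would be the smallest group and that isopropyl would press hardest on the arm. It thought that ethyl would add a little size and that methoxymethyl would be close to ethyl in size. The forecaster argued that a cycloaddition with this alkyne should be helped by a more electron-poor azide. It reasoned that the oxygen of methoxymethyl should pull electron density out of the azide, whereas alkyl groups should push density in. The forecaster judged that the barriers should rise from methoxymethyl through methyl and ethyl to isopropyl.

The barriers come next. For what follows, unless something else is named, an energy here is an electronic energy at ωB97M-V/def2-TZVP on geometries from B3LYP-D3(BJ)/def2-SVP in the gas phase and a barrier is counted from the separated molecules. On the four barriers, the blind forecast that the barriers would rise in the order the methoxymethyl member, the methyl member, the ethyl member and the isopropyl member stays open: the calculation does not settle it: in rising order of the barrier in electronic energy above the separated molecules at ωB97M-V/def2-TZVP//B3LYP-D3(BJ)/def2-SVP in the gas phase: the ethyl member, 17.5 kcal/mol, and the isopropyl member, 17.7 kcal/mol, and the methoxymethyl member, 18.0 kcal/mol, and the methyl member, 18.1 kcal/mol, about the same. The members span a range of 0.6 kcal/mol between the lowest and the highest value of the barrier in electronic energy above the separated molecules at ωB97M-V/def2-TZVP//B3LYP-D3(BJ)/def2-SVP in the gas phase in the series.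

How does the reaction energy run across the same members? In rising order of the reaction energy in electronic energy between the separate, relaxed molecules of the two sides at ωB97M-V/def2-TZVP//B3LYP-D3(BJ)/def2-SVP in the gas phase: the ethyl member, -76.9 kcal/mol, and the methyl member, -76.4 kcal/mol, and the isopropyl member, -76.3 kcal/mol, and the methoxymethyl member, -76.1 kcal/mol, about the same.

The transition states are the next place to look, bond by bond. For these structures, by bond order is meant the Wiberg bond order in the IAO basis, at B3LYP-D3(BJ)/def2-SVP. The transition state is early in all four members. On average the two forming bonds stand at 22% of their change in bond order at the transition state of the methyl member, and on average the two forming bonds stand at 23% of their change in bond order at the transition state of the isopropyl member.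

The two forming bonds can also be followed one at a time, beginning with the methyl member. N1-C4 stands at 21% of its change in bond order at the transition state of the methyl member, and N8-C2 stands at 24% of its change in bond order. At the transition state of the methyl member, N8-C2 and N1-C4 are about equally far along. The ethyl member comes next. N1-C4 stands at 21% of its change in bond order at the transition state of the ethyl member, and N8-C2 stands at 24% of its change in bond order. Here too, N8-C2 and N1-C4 are about equally far along at the transition state of the ethyl member. The isopropyl member is taken up in the same way. N1-C4 stands at 20% of its change in bond order at the transition state of the isopropyl member, and N8-C2 stands at 25% of its change in bond order. At the transition state of the isopropyl member, N8-C2 and N1-C4 are about equally far along. For the member with the oxygen, N1-C4 stands at 20% of its change in bond order at the transition state of the methoxymethyl member, and N8-C2 stands at 25% of its change in bond order.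

One further quantity describes how evenly the bonds change across the saddle point. The plain alkyl members have a synchronicity of 0.92 at the transition state of the methyl member, a synchronicity of 0.92 at the transition state of the ethyl member and a synchronicity of 0.91 at the transition state of the isopropyl member. The calculation assigns a synchronicity of 0.89 at the transition state of the methoxymethyl member.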